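The problem concerns one rearrangement: `C=[C:9]1C[CH:4]1[C:8](N)(N)[NH:7]N>>C=[C:9](C[CH:4]=[C:8](N)N)[NH:7]N`. How high is the barrier, and where does the saddle point stand between reactant and product? For the convention of the answer, the level is B3LYP-D3/TZVP in the gas phase and the energies are given in electronic energy, unless something else is named; a barrier is counted from the reactant as the data set optimised it on its own. The RGD1 data set gives the energies, at B3LYP-D3/TZVP; ours, on the set's geometries, are the bond orders and charges, at B3LYP-D3(BJ)/def2-SVP; the set assigned the saddle point to this reaction with a trained classifier, and it reports no path followed from it at a DFT level. The data set lists this step in the opposite direction: the side told here as the reactant is the one that it lists as the product, and the barrier told here is counted from the data set's own energies of the saddle point and of that side.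

Which bonds change? The reactant `C=[C:9]1C[CH:4]1[C:8](N)(N)[NH:7]N` holds a three-membered ring that contains C9 and C4. C9 carries the exocyclic methylene group. C4 carries C8, and C8 bears two amino groups and the hydrazino nitrogen N7. In the product `C=[C:9](C[CH:4]=[C:8](N)N)[NH:7]N` the ring is gone. C9-C4 breaks, N7-C8 breaks, and N7-C9 forms. C8-C4 rises to a double bond. The hydrazino group is found on C9 in the product, beside the methylene group.

What kind of transition state does that require? C9, C4, C8 and N7 are the four reacting atoms, and at the saddle point they form a ring of four atoms. N7 has to be within reach of both C8 and C9 in that one picture.

What would one expect for the two bonds to nitrogen? The forecaster reasoned that the two amino groups would feed their lone pairs into C8 as the bond to N7 stretches. It reasoned that C8 would therefore let go of N7 easily, and that N7 would carry negative charge. The forecaster pictured an open arrangement with N7 only partly bonded to both carbons. It thought that the closure of N7 onto C9 would come somewhat behind, so the new bond should be the longer of the two.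

What does the saddle point show? The calculation gives 1.76 Å for C9-C4 and 1.60 Å for N7-C8 and 1.60 Å for N7-C9 at the transition state. On the breaking bond to nitrogen: the forecast of 2.05 Å for N7-C8 was 0.45 Å too long. On the forming bond to nitrogen: the forecast of 2.20 Å for N7-C9 was 0.60 Å too long.

How far has each bond changed there? For the terms that follow, charges are IAO charges and bond orders are Wiberg bond orders in the IAO basis, at B3LYP-D3(BJ)/def2-SVP on the data set's geometries. On the forming bond and the ring bond: N7-C9 has made 65% of its change in bond order at the transition state, and C9-C4 has made 38% of its change in bond order. On the breaking bond to nitrogen: N7-C8 has made 20% of its change in bond order. The guess that the closure of N7 onto C9 would come behind did not hold: by this measure it is ahead. The calculation also gives a bond order of 1.01 for C8-C4.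

Where does the charge sit? The calculation puts 0.32 e on C8 and -0.07 e on N7. The ring carbons carry -0.30 e on C4 and 0.11 e on C9.

Where does the saddle point stand between the two sides? Over the bonds, on average the three forming and breaking bonds stand at 41% of their change in bond order. In one word, the saddle point is central.

How high should the barrier be? The forecaster argued that the opening of the small ring and the help from the amino groups would both ease the step. It expected a cost below that of an unassisted carbon-carbon cleavage, but it thought the cost should remain considerable since two single bonds break in one event.

For the climb the calculation gives a barrier of 54.3 kcal/mol in electronic energy at B3LYP-D3/TZVP in the gas phase (above the reactant as the data set optimised it on its own). On the barrier: the blind forecast of 38.0 kcal/mol for the barrier in electronic energy at B3LYP-D3/TZVP in the gas phase (above the reactant as the data set optimised it on its own) was 16.3 kcal/mol too low.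

What of the two sides against each other? The calculation gives a reaction energy of -28.7 kcal/mol in electronic energy at B3LYP-D3/TZVP in the gas phase (between the molecules of the two sides, each as the data set optimised it on its own). The way back has a reverse barrier of 83.0 kcal/mol in electronic energy at B3LYP-D3/TZVP in the gas phase (above the product as the data set optimised it on its own).

The answer: a barrier of 54.3 kcal/mol in electronic energy at B3LYP-D3/TZVP in the gas phase (above the reactant as the data set optimised it on its own); a central transition state.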